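`[H]/N=[C:8](\N)[c:4]1[cH:1]c(C)[cH:6][nH:9]1`

Let us put the bonds on the board. N9-C8 forms, and C4-C8 breaks. That is the whole drawn change: the amidine carbon C8, which carries an imine nitrogen and an amino group, leaves ring carbon C4 and lands on the ring nitrogen next door. We write the reactant as `[H]/N=[C:8](\N)[c:4]1[cH:1]c(C)[cH:6][nH:9]1` and the product as `[H]/N=[C:8](\N)[N@H+:9]1[CH:6]=C(C)[CH:1]=[C-:4]1`.

What do the drawings tell us? In the reactant N9 holds a hydrogen and sits between C4 and C6 in a five-membered ring. In the product N9 keeps that hydrogen and carries a formal positive charge, while C4 carries a formal negative charge. C8 moves between two atoms that are themselves bonded, so at the saddle point the reacting atoms N9, C4 and C8 form a ring of three atoms.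

Now we need energies, and we fix the convention: barriers are counted from the minimum at the reactant end of the path; unless something else is named they are given in electronic energy, in the gas phase, at B3LYP-D3(BJ)/def2-SVP. How high is the climb to that saddle point, and where does the product end lie? The calculation gives a barrier in electronic energy above the minimum at the reactant end of the path at B3LYP-D3(BJ)/def2-SVP in the gas phase that comes to 103.9 kcal/mol. For the product end it gives an 84.6 kcal/mol reaction energy in electronic energy between the minima at the two ends of the path at B3LYP-D3(BJ)/def2-SVP in the gas phase.

How much does the barrier move when we keep these structures and change only the level? We begin with the nearest relative by name. There, in electronic energy in the gas phase, the change from B3LYP-D3(BJ)/def2-SVP to B3LYP/def2-SVP//B3LYP-D3(BJ)/def2-SVP raises the barrier, counted from the minimum at the reactant end of the path, by 1.4 kcal/mol. The calculation places beside it an 85.8 kcal/mol reaction energy in electronic energy between the minima at the two ends of the path at B3LYP/def2-SVP//B3LYP-D3(BJ)/def2-SVP in the gas phase.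

Next we go to the two levels with the other basis set. For one of them, in electronic energy in the gas phase, the change from B3LYP-D3(BJ)/def2-SVP to M06-2X/def2-TZVP//B3LYP-D3(BJ)/def2-SVP lowers the barrier, counted from the minimum at the reactant end of the path, by 2.3 kcal/mol. Its companion number is an 82.6 kcal/mol reaction energy in electronic energy between the minima at the two ends of the path at M06-2X/def2-TZVP//B3LYP-D3(BJ)/def2-SVP in the gas phase. For the other, in electronic energy in the gas phase, the change from B3LYP-D3(BJ)/def2-SVP to ωB97M-V/def2-TZVP//B3LYP-D3(BJ)/def2-SVP lowers the barrier, counted from the minimum at the reactant end of the path, by 2.9 kcal/mol. Here the calculation gives an 80.6 kcal/mol reaction energy in electronic energy between the minima at the two ends of the path at ωB97M-V/def2-TZVP//B3LYP-D3(BJ)/def2-SVP in the gas phase.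

Let us write the four barriers in one line on the board as the calculation gives them: keeping the structures of the saddle point and of the minima on both sides as B3LYP-D3(BJ)/def2-SVP gave them, the barrier in electronic energy above the minimum at the reactant end of the path in the gas phase is 103.9 kcal/mol at B3LYP-D3(BJ)/def2-SVP, 105.3 kcal/mol at B3LYP/def2-SVP, 101.7 kcal/mol at M06-2X/def2-TZVP and 101.1 kcal/mol at ωB97M-V/def2-TZVP.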